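Let us start with what the drawing shows. Partner A is `C[CH:6]=[N+:8]=[N-:3]`, which bears N3, C6 and N8, and partner B is `COC(=O)[C:7]#[C:2]C(F)(F)F`, which bears C2 and C7. In the diazo compound a methyl group and a hydrogen sit on C6, N8 is the middle atom with the formal positive charge, and N3 is the terminal nitrogen with the formal negative charge. In the alkyne, C7 carries the methyl ester group and C2 carries the trifluoromethyl group. Now the bookkeeping. C6-C7 forms and N3-C2 forms, so a ring closes through C6, C7, C2, N3 and N8. In the product, `COC(=O)C1=C(C(F)(F)F)N=N[C@@H]1C`, the old triple bond is drawn as a double bond inside that ring, and the old C6-N8 double bond as a single bond.

What would someone say who has only these drawings? The forecaster reasoned that the carbon end of the diazo unit is its nucleophilic end. It reasoned that this carbon would reach for the alkyne carbon next to the ester carbonyl. The forecaster thought that the methyl group helps the diazo compound a little, and that both groups on the alkyne make it a good taker of electrons. A well matched pair should climb easily in electronic terms, and the forecaster expected the cost of bringing two molecules into one to come on top. For the geometry, the forecaster pictured the carbon-carbon contact as the tighter and more developed one, and it thought the nitrogen end would trail at a clearly greater distance.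

We turn to the optimised saddle point, where the reacting atoms form a ring of five atoms. It shows lengths of 2.33 Å for C6-C7 and 2.24 Å for N3-C2 at the transition state. On the carbon-carbon distance, the forecast of 2.22 Å for C6-C7 came out 0.11 Å too short, which counts as a hit. The forecast of 2.62 Å for N3-C2 came out 0.38 Å too long.

How far has each new bond come? A word on definitions: bond orders are Wiberg bond orders in the IAO basis and charges are IAO charges, at B3LYP-D3(BJ)/def2-SVP. In these terms the bond order of C6-C7 at the transition state, 0.25, and that of N3-C2, 0.26, are about the same. The blind forecast that C6-C7 would be further along than N3-C2 at the transition state stays open: the calculation does not settle it. As for the place of the saddle point between the two ends, the transition state is early.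

Which partner gives electrons? By the charges, partner A has given up 0.22 e of charge at the transition state.

Now we can ask how high the climb is. For the energies, the level is M06-2X/def2-TZVP//B3LYP-D3(BJ)/def2-SVP in the gas phase and the energies are given in free energy (harmonic, 1 atm), unless something else is named; a barrier is counted from the separated molecules. The calculation finds a barrier of 20.3 kcal/mol in free energy (harmonic, 1 atm) above the separated molecules at M06-2X/def2-TZVP//B3LYP-D3(BJ)/def2-SVP in the gas phase. Where does the step end? The ring closure comes with a -41.0 kcal/mol reaction energy in free energy (harmonic, 1 atm) between the separate, relaxed molecules of the two sides at M06-2X/def2-TZVP//B3LYP-D3(BJ)/def2-SVP in the gas phase. Back to the height of the climb: the blind forecast of 19.0 kcal/mol for the barrier in free energy (harmonic, 1 atm) above the separated molecules at M06-2X/def2-TZVP//B3LYP-D3(BJ)/def2-SVP in the gas phase came out 1.3 kcal/mol too low, which counts as a hit.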